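`CCOC(=O)[C:5]1=[C:6](c2ccccc2)[O:8][C:9](=[O:1])[C:4]1=[O:2]`

How far along its path does the saddle point of this step lie, and does the step go with others of its class?

Let us start with what the drawing gives you. The ring atom C5 carries an ethyl ester group, and its ring neighbour C6 carries a phenyl group. C6 is also bonded to the ring oxygen O8, and O8 is bonded to C9, a carbonyl carbon with its oxygen O1. C9 is bonded to C4, another carbonyl carbon with its oxygen O2, and C4 closes the ring onto C5. The ring has five atoms: C4, C5, C6, O8 and C9. Its carbon-carbon double bond joins C5 to C6, and the two carbonyl carbons are bonded to each other. No ring atom bears a hydrogen.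

Written out with its labels, the reaction runs `CCOC(=O)[C:5]1=[C:6](c2ccccc2)[O:8][C:9](=[O:1])[C:4]1=[O:2]>>CCOC(=O)[C:5]([C:6](c1ccccc1)=[O:8])=[C:4]=[O:2].[C-:9]#[O+:1]`.

The step drawn here, read from left to right, is a loss of carbon monoxide from a furan-2,3-dione to an alpha-oxoketene.

Now read across the arrow, atom by atom. On the left stands one molecule, `CCOC(=O)[C:5]1=[C:6](c2ccccc2)[O:8][C:9](=[O:1])[C:4]1=[O:2]`; on the right stand two, `CCOC(=O)[C:5](=[C:4]=[O:2])[C:6](=[O:8])c1ccccc1` and `[C-:9]#[O+:1]`. C9 and O1 leave as carbon monoxide. For that, two bonds must break: O8-C9, the ring bond from the oxygen to the carbonyl carbon, and C9-C4, the bond between the two carbonyl carbons. The ring is gone on the right. No new bond forms between atoms that were apart; the other changes are changes of bond order. O8-C6 rises to a double bond, so O8 ends as the oxygen of a ketone carbonyl at C6, and C6 keeps its phenyl group. C5-C6 drops to a single bond. C4-C5 rises to a double bond, and C4 with O2 becomes the ketene end on C5. C9-O1 rises to a triple bond, as drawn for carbon monoxide. C5 keeps its ester group, and in the product it is bonded to three carbons: the ester carbonyl carbon, C6 and C4.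

A bond's progress is the share made of its change in Wiberg bond order from end to end of the path; the energies, electronic, in the gas phase, at B3LYP-D3(BJ)/def2-SVP, count from the minimum at the reactant end of the path.

31.2 kcal/mol up to the saddle point, +18.8 kcal/mol from end to end of the path.

The saddle point has O8-C9 at 2.07 Å (bond order 0.24) and C9-C4 at 2.09 Å (bond order 0.35).

There the two breaking bonds have come 68% of their way on the mean; in its class, 158 steps computed alike, the median is 69% and eight of ten lie between 65% and 74%: this step lies inside that span.

Up to a reaction energy of +18.8 kcal/mol, their median, these steps make up the less uphill half, with saddle points at a median of 67%; the other half at 72%: in this class the bonds have come less far at the saddle points of the less uphill steps; this step is of the less uphill half.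

From class to class: of the 87 classes computed alike, the third whose median reaction energies are the most downhill (-107.9 kcal/mol to -31.5 kcal/mol) has its classes' saddle points at a median of 27%, the middle third 39%, the third at the uphill end (-9.5 kcal/mol to +39.7 kcal/mol) 51%; this step's class, at +18.8 kcal/mol, is of the last third; for related steps textbooks know this direction, the more downhill the earlier the saddle point, as the Hammond postulate.

In 78 of every 100 steps of this step's class the bond that stands in O8-C9's place is further along at the saddle point than the one in C9-C4's, in 0 the other way round; in 22 the two are level or no call can be made; in this step O8-C9 is the further along. For steps of this kind the more reliable ωB97M-V/def2-TZVP puts the reaction energy about 7 kcal/mol lower than B3LYP-D3(BJ)/def2-SVP does, which would make it about +12 kcal/mol for this step. At ωB97M-V/def2-TZVP the median reaction energy for this step's class would be about +12 kcal/mol in place of +18.8 kcal/mol.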